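Two new bonds have to be made, and the labels in `C1C[N+:5]([O-:1])=[CH:8]C1.CO[C:2](C)=[CH2:3]>>CO[C@@:2]1(C)[O:1][N:5]2CCC[C@@H:8]2[CH2:3]1` name them: C8-C3 and O1-C2. Nothing drawn is cut outright. C8-N5 drops to a single bond, and C3-C2 drops to a single bond. On the left, N5 carries the formal plus charge and O1 the formal minus charge, while C2 bears a methoxy group and a methyl group and C3 is a methylene end.

The step drawn here, read from left to right, is a 1,3-dipolar cycloaddition of a nitrone to an alkene.

What structures does the calculation rest on? The saddle point and the minima on both sides were optimised at B3LYP-D3(BJ)/def2-SVP in gas phase. At the saddle point the reacting atoms form a ring of five atoms, and the shape is endo, with methyl as the reference group.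

How high is that saddle point, and how far does the number differ from level to level? Unless something else is named, an energy here is an electronic energy at B3LYP-D3(BJ)/def2-SVP in the gas phase and a barrier is counted from the separated molecules. For the optimised structures the calculation finds a barrier of 9.2 kcal/mol above the separated molecules, in electronic energy at B3LYP-D3(BJ)/def2-SVP in the gas phase.

What do single points on those structures give? With the dispersion term left off, the energies show a barrier of 17.1 kcal/mol above the separated molecules, in electronic energy at B3LYP/def2-SVP//B3LYP-D3(BJ)/def2-SVP in the gas phase. A different functional with a different basis set shows a barrier of 13.2 kcal/mol above the separated molecules, in electronic energy at M06-2X/6-311+G(d,p)//B3LYP-D3(BJ)/def2-SVP in the gas phase.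

And the two ends of the step? The optimised minima carry a reaction energy that comes to -31.2 kcal/mol between the separate, relaxed molecules of the two sides, in electronic energy at B3LYP-D3(BJ)/def2-SVP in the gas phase. The single point with the dispersion term left off has a reaction energy that comes to -23.9 kcal/mol between the separate, relaxed molecules of the two sides, in electronic energy at B3LYP/def2-SVP//B3LYP-D3(BJ)/def2-SVP in the gas phase. The single point with the different functional and basis set has a reaction energy that comes to -36.5 kcal/mol between the separate, relaxed molecules of the two sides, in electronic energy at M06-2X/6-311+G(d,p)//B3LYP-D3(BJ)/def2-SVP in the gas phase.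

What is each shift in the barrier, then? Take the dispersion term by itself: at B3LYP-D3(BJ)/def2-SVP, in electronic energy, the D3(BJ) dispersion term lowers the barrier, counted from the separated molecules, by 7.9 kcal/mol. Then comes the remaining level: with B3LYP-D3(BJ)/def2-SVP as the reference, M06-2X/6-311+G(d,p)//B3LYP-D3(BJ)/def2-SVP gives a barrier, counted from the separated molecules, that is 4.0 kcal/mol higher, in electronic energy in the gas phase.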